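`O=C(N1CCCC1)CN(c1cc(C#CC(C)(C)C)sc1C(O)=O)[C:4](=O)[C@@H:2]1[CH2:7][CH2:3][C@@H:6]([CH3:5])[CH2:1][CH2:8]1`

The ring C2-C8-C1-C6-C3-C7 is the part that moves. I look at the whole molecule: `O=C(N1CCCC1)CN(c1cc(C#CC(C)(C)C)sc1C(O)=O)[C:4](=O)[C@@H:2]1[CH2:7][CH2:3][C@@H:6]([CH3:5])[CH2:1][CH2:8]1`. Both energies and geometries were produced by a neural network potential, OrbMol v2. I start by walking around the ring. Every ring atom is a saturated carbon. C2 carries C4, the carbonyl carbon of a tertiary amide. C6 carries C5, a methyl group. C2 and C6 stand opposite each other across the ring. C7 and C3 form one side between them, and C8 and C1 form the other. The amide nitrogen on C4 holds a thiophene and a methylene arm leading to a pyrrolidine amide. The thiophene also bears a carboxylic acid and an alkyne capped by a tert-butyl group. All of that hangs from C4, outside the ring. The motion is a cyclohexane ring leaving its chair. The drawing leaves me some questions. Which way do C4 and C5 point in the chair I start from? Must a chair with an axial group be the lower of the two? What form does the ring reach? Does the pucker at the transition state read like the chair or like the boat-like form? I take them in turn. The chair is the one in which C4 on C2 is axial and C5 on C6 is axial. A chair with an axial group need not be the lower of the ring's two chairs. A chair lies at the start and a boat-like form at the end. The total pucker of the ring reads 0.56 Å in the transition state, against 0.54 Å in the chair and 0.75 Å in the boat-like form. The potential stands in for ωB97M-V in def2-TZVPD. Now I turn to the energies. The measure is gas-phase electronic energy, from the starting form. On the way up I read a barrier of 8.8 kcal/mol. The path began from one starting conformer. The step ends 3.4 kcal/mol above its start. From the boat-like form I note a return barrier of 5.4 kcal/mol. This is the first leg of a ring inversion; the way on to the other chair was not computed.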